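Start with what the drawing can vouch for. The five-membered ring of `C[c:8]1[n:9][n:6][n:1](-c2c(F)c(F)c(F)c(F)c2F)[n:2]1` carries a methyl group on C8 and a pentafluorophenyl group on N1, and N2 stands between these two substituted atoms. N9 and N6 complete the ring and are bonded to each other. What happens to these atoms? The whole step reads `C[c:8]1[n:9][n:6][n:1](-c2c(F)c(F)c(F)c(F)c2F)[n:2]1>>C[C:8]#[N+:2][N-:1]c1c(F)c(F)c(F)c(F)c1F.[N:9]#[N:6]`.

The step drawn here, read from left to right, is a loss of dinitrogen from a 2,5-disubstituted tetrazole to a nitrile imine.

C8-N9 and N1-N6 break, and N9 and N6 leave as `N#N`. The atoms C8, N2 and N1 stay joined in `C[C:8]#[N+:2][N-:1]c1c(F)c(F)c(F)c(F)c1F`, drawn with a triple bond between C8 and N2 and a formal negative charge on N1.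

The drawing shows what is lost and gained, but it carries no price. The forecaster reasoned that the ring would have to give up its aromatic character. The forecaster reasoned that the fluorinated ring should stabilise the nitrogen that turns anionic, which should ease the barrier somewhat. It reasoned that forming dinitrogen should recover much of the cost of the charge-separated product, but it expected that part of that cost would remain. The forecaster concluded that the two products should lie above the reactant.

How high is the saddle point, then, and what exactly is being counted? What follows is electronic energy at ωB97M-V/def2-TZVP on geometries from B3LYP-D3(BJ)/def2-SVP in the gas phase wherever nothing else is named, with each barrier counted from the reactant at its lowest located minimum.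

The calculation arrives at a barrier in electronic energy above the reactant at its lowest located minimum at ωB97M-V/def2-TZVP//B3LYP-D3(BJ)/def2-SVP in the gas phase that comes to 40.6 kcal/mol. On that height, the blind forecast of 40.0 kcal/mol for the barrier in electronic energy above the reactant at its lowest located minimum at ωB97M-V/def2-TZVP//B3LYP-D3(BJ)/def2-SVP in the gas phase was 0.6 kcal/mol too low, which counts as a hit.

A sceptic asks next what a bare electronic energy leaves out, and the first item is vibration. Adding it brings a barrier in electronic energy with zero-point energy above the reactant at its lowest located minimum at ωB97M-V/def2-TZVP//B3LYP-D3(BJ)/def2-SVP in the gas phase that comes to 37.1 kcal/mol. Thermal terms are the next item, and the enthalpy entry is a barrier in enthalpy above the reactant at its lowest located minimum at ωB97M-V/def2-TZVP//B3LYP-D3(BJ)/def2-SVP in the gas phase that comes to 37.7 kcal/mol. Does the treatment of free energy matter? The harmonic treatment yields a barrier in free energy (harmonic, 1 atm) above the reactant at its lowest located minimum at ωB97M-V/def2-TZVP//B3LYP-D3(BJ)/def2-SVP in the gas phase that comes to 36.5 kcal/mol. Handling the low modes after Grimme yields a barrier in free energy (low modes after Grimme, 1 atm) above the reactant at its lowest located minimum at ωB97M-V/def2-TZVP//B3LYP-D3(BJ)/def2-SVP in the gas phase that comes to 36.5 kcal/mol.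

One choice remains open. A standard state for dissolved species fixes the reference concentration to which each free energy refers, where a gas-phase value refers to a reference pressure. With that change the harmonic entry is a barrier in free energy (harmonic, 1 M) above the reactant at its lowest located minimum at ωB97M-V/def2-TZVP//B3LYP-D3(BJ)/def2-SVP in the gas phase that comes to 36.5 kcal/mol. The Grimme entry is a barrier in free energy (low modes after Grimme, 1 M) above the reactant at its lowest located minimum at ωB97M-V/def2-TZVP//B3LYP-D3(BJ)/def2-SVP in the gas phase that comes to 36.5 kcal/mol.

Where does the step lead? The path ends with a 13.2 kcal/mol reaction energy in electronic energy between the minima at the two ends of the path at ωB97M-V/def2-TZVP//B3LYP-D3(BJ)/def2-SVP in the gas phase. The geometry method returns an 11.3 kcal/mol reaction energy in electronic energy between the minima at the two ends of the path at B3LYP-D3(BJ)/def2-SVP in the gas phase. The step also carries a 15.2 kcal/mol reaction energy in electronic energy between the separate, relaxed molecules of the two sides at ωB97M-V/def2-TZVP//B3LYP-D3(BJ)/def2-SVP in the gas phase. The blind forecast of 14.0 kcal/mol for the reaction energy in electronic energy between the separate, relaxed molecules of the two sides at ωB97M-V/def2-TZVP//B3LYP-D3(BJ)/def2-SVP in the gas phase was 1.2 kcal/mol too low, which counts as a hit.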